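`[H]/N=[C:8](\[C:4](N)=O)[N:1](C)[C:9](C)=O`

On and next to the reacting atoms of this step sit a methyl group and an acetyl group on N1, and an imine nitrogen and a primary amide group on C8, as drawn in `[H]/N=[C:8](\[C:4](N)=O)[N:1](C)[C:9](C)=O>>C[N:1]=[C:8]=N.C[C:9](=O)[C:4](N)=O`. Sorted by what happens to the bonds, this step stands with steps that start from one molecule, from two public data sets, recomputed alike, in which likewise a carbon-carbon bond forms, a carbon-carbon bond breaks, a carbon-nitrogen bond breaks and a carbon-nitrogen single bond becomes a double bond. Of a structure only the changing bonds, and which of them have an atom in common, decide on membership; 10 non-hydrogen atoms is the largest member's size. The reactant is an amidine. C8 carries a doubly bonded nitrogen that bears hydrogen, and it is singly bonded to N1 and to C4. N1 is a tertiary nitrogen, bonded to C8, to a methyl carbon and to C9. C9 is the carbonyl carbon of the acetyl group, and its remaining neighbours are the carbonyl oxygen and a methyl carbon. C4 is the carbonyl carbon of the amide group, and it bears an oxygen and an amino group. The four reacting atoms therefore lie in the reactant as an open chain, running C4, C8, N1, C9, with carbonyl carbons at both ends. In the step, C8-C4 breaks and N1-C9 breaks, C4-C9 forms, and N1-C8 rises to a double bond. At the saddle point the reacting atoms form a ring of four atoms: N1, C8, C4 and C9. One molecule enters and two leave. In the carbodiimide `C[N:1]=[C:8]=N`, C8 now bears two double bonds, one to N1 and one to the nitrogen bearing hydrogen. In the alpha-keto amide `C[C:9](=O)[C:4](N)=O`, the new C4-C9 bond joins two carbonyl carbons. Electronic energies in the gas phase, barriers from the minimum at the reactant end of the path; both levels on geometries from B3LYP-D3(BJ)/def2-SVP. +0.6 kcal/mol: by so much this step's barrier moves from M06-2X/def2-TZVP, 78.8 kcal/mol, to ωB97M-V/def2-TZVP, 79.4 kcal/mol. In its class, 162 steps computed alike, the same change comes to -0.3 kcal/mol in the median and to between -1.4 kcal/mol and +1.0 kcal/mol in eight of ten: this step lies inside that span. A small median move, -0.3 kcal/mol: the allowance is what to mind; for a next step of this class computed alike, add the class's median to its barrier at M06-2X/def2-TZVP and allow 1.3 kcal/mol either way for the barrier at ωB97M-V/def2-TZVP: it held in eight of ten or more of these steps. This step's own barriers, 78.8 kcal/mol at M06-2X/def2-TZVP and 79.4 kcal/mol at ωB97M-V/def2-TZVP, differ by 0.6 kcal/mol; the sum with the median, 78.5 kcal/mol, is 0.9 kcal/mol off, within the allowance; on this step the median added makes the miss larger, not smaller. This step belongs to the 162 steps counted.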